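The azomethine imine `CC(=O)[N-:7][N+:5](C)=[CH2:2]` carries an acetyl group on N7 and a methyl group on N5, and C2 is a methylene end with two hydrogens. The alkyne `C[C:6]#[CH:3]` carries a methyl group on C6 and one hydrogen on C3. The step as drawn is `CC(=O)[N-:7][N+:5](C)=[CH2:2].C[C:6]#[CH:3]>>CC(=O)[N:7]1[N:5](C)[CH2:2][C:6](C)=[CH:3]1`. As drawn, from left to right, this step is a 1,3-dipolar cycloaddition of an azomethine imine to an alkyne.

The reacting atoms of the azomethine imine form a chain, C2, N5, N7, with N5 at its centre. N5 bears the formal positive charge and is double-bonded to C2. N7 bears the formal negative charge, is single-bonded to N5 and is joined to the acetyl group through its carbonyl carbon. The methyl group on N5 thus stands on the central atom of the chain, and C2 bears hydrogens alone. In the alkyne, C6 and C3 are joined by the triple bond. C3 is the terminal carbon and C6 is the internal carbon linked to the methyl group, so the two ends of the alkyne differ. The reaction as drawn pairs them with the ends of the chain in one specific way: the methylene end C2 meets the methyl-bearing C6, and N7 meets the hydrogen-bearing C3. C2-C6 forms as a new carbon-carbon bond, and N7-C3 forms as a new carbon-nitrogen bond. Two bonds form and none breaks. C2-N5 drops to a single bond, and C6-C3 goes from a triple bond to a double bond. The carbonyl group of the acetyl group and both methyl groups stand outside the bonds that change. The product is a five-membered ring of N7, N5, C2, C6 and C3, and it carries no formal charges. In it N7 bears the acetyl group, N5 its methyl group, C2 two hydrogens, C6 its methyl group and C3 one hydrogen.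

Counted from the separated molecules; in this class two molecules meet at the saddle point; all at B3LYP-D3(BJ)/def2-SVP, geometries and harmonic frequencies too, as ideal gases at 298.15 K and 1 atm each. Added here are the changes in zero-point energy and thermal enthalpy and the entropy term, which is minus the temperature times the change in entropy. 8.7 kcal/mol in electronic energy, 21.7 kcal/mol in free energy: a correction of +13.0 kcal/mol. By itself the entropy term is +12.4 kcal/mol: two molecules that moved freely are one unit at the saddle point, and that motion is now vibration. 54 reactions counted for the class: a median correction of +13.2 kcal/mol, four in five between +11.7 kcal/mol and +15.0 kcal/mol; here it lies inside that range. For a further reaction of the class: its electronic barrier plus 13.2 kcal/mol, margin 1.8 kcal/mol: enough in at least four of five counted reactions. Here: 8.7 kcal/mol plus 13.2 kcal/mol makes 21.9 kcal/mol, against 21.7 kcal/mol computed: 0.2 kcal/mol apart, inside the margin.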